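How far have the two new bonds of `C[N-:6][N+:8]#[C:7]C#N.[CH2:1]=[O:9]>>C[N:6]1[N:8]=[C:7](C#N)[O:9][CH2:1]1` come when the system stands at the transition state, and what does reaching that point cost?

The step drawn here, read from left to right, is a 1,3-dipolar cycloaddition of a nitrile imine to a carbonyl group.

Partner A is `C[N-:6][N+:8]#[C:7]C#N`, which bears N6, C7 and N8, and partner B is `[CH2:1]=[O:9]`, which bears C1 and O9. Start with the drawn structures. In partner A, N6 carries the methyl group and a formal negative charge, N8 carries a formal positive charge, and C7 carries the cyano group and is joined to N8 by a triple bond. Partner B has a methylene end, C1, joined to O9 by a double bond. The product is a five-membered ring of N6, N8, C7, O9 and C1, with the methyl group still on N6 and the cyano group still on C7.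

Two bonds form: C7-O9 and N6-C1. The bond O9-C1 drops to a single bond, and C7-N8 goes from a triple bond in the drawing to a double bond. No link between two atoms is cut outright. This leaves three questions. What separates the reacting ends at the saddle point? Do the two new bonds stand level there? Which partner hands charge to the other?

At the transition state the reacting atoms form a ring of five atoms, and the optimised structure has C7-O9 at 2.13 Å and N6-C1 at 2.13 Å at the transition state. The finished ring has a C7-O9 distance of 1.37 Å at the product end of the path and an N6-C1 distance of 1.47 Å.

Distances need a measure of bonding beside them, and here the charges are IAO charges and the bond orders are of Wiberg's kind, in the IAO basis, at B3LYP-D3(BJ)/def2-SVP. The bond order of N6-C1 at the transition state, 0.32, is larger than that of C7-O9, 0.23. In terms of progress, C7-O9 has made 22% of its change in bond order at the transition state, and N6-C1 has made 30% of its change in bond order. On average the two forming bonds stand at 26% of their change in bond order, and the two bonds share a synchronicity of 0.83 at the transition state. Among the bonds already present in the partners, the saddle point has a C7-N8 bond order of 1.97 at the transition state, an O9-C1 bond order of 1.65 and an N6-N8 bond order of 1.47.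

Now the flow of charge: partner A has given up 0.12 e of charge at the transition state, and partner B has taken up 0.12 e of charge at the transition state.

Where between reactant and product does this point lie? This is an early transition state, and along the path the bonds change in one stage.

That leaves the energy. Unless the sentence names something else, read every energy as electronic energy at ωB97M-V/def2-TZVP on geometries from B3LYP-D3(BJ)/def2-SVP in the gas phase and every barrier as measured from the complex of the two partners.

The calculation gives an 8.9 kcal/mol barrier above the complex of the two partners, in electronic energy at ωB97M-V/def2-TZVP//B3LYP-D3(BJ)/def2-SVP in the gas phase.

Where does the step end? The computed path closes with a reaction energy of -56.7 kcal/mol between the minima at the two ends of the path, in electronic energy at ωB97M-V/def2-TZVP//B3LYP-D3(BJ)/def2-SVP in the gas phase.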